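Let us begin with what sits on the reacting atoms in `F[C:1]([CH:8]=[CH2:7])=[CH2:3].Clc1ccccc1[CH:2]=[O:4]>>F[C:1]1=[CH:8][CH2:7][C@H:2](c2ccccc2Cl)[O:4][CH2:3]1`. On the diene, a fluorine sits on C1, and C1 is bonded to the methylene end C3 and to C8, which carries the other methylene end, C7. On the aldehyde, the carbonyl carbon C2 is doubly bonded to O4 and carries a benzene ring with a chlorine on the ring carbon next to the point of attachment. Two bonds form, C7-C2 and C3-O4, and these close a ring of six atoms in the product. C1-C3, C7-C8 and C2-O4 each drop to a single bond, and C8-C1 rises to a double bond, with the fluorine on that new alkene.

The step drawn here, read from left to right, is a hetero-Diels-Alder reaction of a diene with a heterodienophile.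

How hard should this be? From the structures one would expect a carbonyl to be a poor partner for an ordinary diene. The forecaster reasoned that the strong carbon-oxygen double bond and a mediocre orbital match would both work against the step. The forecaster thought the fluorine on C1 would give only modest activation. The forecaster argued that the ortho chlorine would make C2 somewhat more electrophilic. For the energy released, the forecaster reasoned that trading two pi bonds for two sigma bonds should run downhill. It reasoned that the strong carbonyl pi bond would make the release smaller than in an all-carbon case.

Now we need a convention on the board: unless the sentence names something else, read every energy as electronic energy at ωB97M-V/def2-TZVP on geometries from B3LYP-D3(BJ)/def2-SVP in the gas phase and every barrier as measured from the separated molecules. For the endo saddle point, with six reacting atoms in its ring, the calculation gives a barrier that comes to 26.9 kcal/mol above the separated molecules, in electronic energy at ωB97M-V/def2-TZVP//B3LYP-D3(BJ)/def2-SVP in the gas phase. On the height of the climb, the blind forecast of 28.0 kcal/mol for the barrier in electronic energy above the separated molecules at ωB97M-V/def2-TZVP//B3LYP-D3(BJ)/def2-SVP in the gas phase came out 1.1 kcal/mol too high, which counts as a hit.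

The two partners also form a complex, and we can count from there instead, which yields a barrier that comes to 29.9 kcal/mol above the complex of the two partners, in electronic energy at ωB97M-V/def2-TZVP//B3LYP-D3(BJ)/def2-SVP in the gas phase. How far apart do the two starting points lie? Counted from the complex of the two partners the barrier in electronic energy at B3LYP-D3(BJ)/def2-SVP in the gas phase is 4.6 kcal/mol higher than counted from the separated molecules. Keep basis-set superposition in mind: with a double-zeta basis, partners that sit close use each other's basis functions, so the complex and the saddle point both come out a few kcal/mol too low relative to the separated molecules.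

Next we keep the structures and change only the method. Keeping the structures of the saddle point and of the minima on both sides as B3LYP-D3(BJ)/def2-SVP gave them, the barrier in electronic energy above the separated molecules in the gas phase is 21.3 kcal/mol at B3LYP-D3(BJ)/def2-SVP, 23.5 kcal/mol at M06-2X/6-31G(d), 26.6 kcal/mol at M06-2X/def2-TZVP, 21.8 kcal/mol at PBE0-D3(BJ)/def2-TZVP and 26.9 kcal/mol at ωB97M-V/def2-TZVP. Taking the shifts one at a time, with B3LYP-D3(BJ)/def2-SVP as the reference, M06-2X/6-31G(d)//B3LYP-D3(BJ)/def2-SVP gives a barrier, counted from the separated molecules, that is 2.2 kcal/mol higher, in electronic energy in the gas phase. Moving on to the second basis for that functional, with B3LYP-D3(BJ)/def2-SVP as the reference, M06-2X/def2-TZVP//B3LYP-D3(BJ)/def2-SVP gives a barrier, counted from the separated molecules, that is 5.3 kcal/mol higher, in electronic energy in the gas phase. For the remaining functional, with B3LYP-D3(BJ)/def2-SVP as the reference, PBE0-D3(BJ)/def2-TZVP//B3LYP-D3(BJ)/def2-SVP moves the barrier, counted from the separated molecules, by no more than 0.5 kcal/mol, in electronic energy in the gas phase: the two values count as about the same.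

Last, we surround the molecules with a continuum. Going from the gas phase to the SMD (solvation model based on density) continuum model of acetonitrile at B3LYP-D3(BJ)/def2-SVP, in electronic energy, moves the barrier, counted from the separated molecules, by 0.2 kcal/mol: the two values count as about the same. We try a second medium, and going from the gas phase to a conductor-like polarizable continuum model of toluene at B3LYP-D3(BJ)/def2-SVP, in electronic energy, moves the barrier, counted from the separated molecules, by 0.5 kcal/mol: the two values count as about the same. Going from the gas phase to the SMD (solvation model based on density) continuum model of toluene at B3LYP-D3(BJ)/def2-SVP, in electronic energy, moves the barrier, counted from the separated molecules, by 0.5 kcal/mol: the two values count as about the same.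

Where does the step lead? The two sides show a reaction energy that comes to -25.1 kcal/mol between the separate, relaxed molecules of the two sides, in electronic energy at ωB97M-V/def2-TZVP//B3LYP-D3(BJ)/def2-SVP in the gas phase. The path has a reaction energy that comes to -17.2 kcal/mol between the minima at the two ends of the path, in electronic energy at ωB97M-V/def2-TZVP//B3LYP-D3(BJ)/def2-SVP in the gas phase. We also note a reaction energy that comes to -14.2 kcal/mol between the minima at the two ends of the path, in electronic energy at B3LYP-D3(BJ)/def2-SVP in the gas phase. The blind forecast of -20.0 kcal/mol for the reaction energy in electronic energy between the separate, relaxed molecules of the two sides at ωB97M-V/def2-TZVP//B3LYP-D3(BJ)/def2-SVP in the gas phase came out 5.1 kcal/mol too high.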